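Two bonds have to be made in `CC(C)[C:4](C)=[C:6]=O.[CH2:9]=[O:3]>>CC(C)[C@@:4]1(C)[C:6](=O)[O:3][CH2:9]1`: C4-C9 and C6-O3. Nothing is broken outright, yet two double bonds give way to single ones. C4-C6 drops to a single bond, and C9-O3 drops to a single bond.

Take the two starting molecules in turn. The one on the left is a ketene. C6 carries two double bonds, one to C4 and one to an oxygen atom that bears no label. C4 holds a methyl group and an isopropyl group, and it has no hydrogen. The other molecule is formaldehyde: C9 is a methylene carbon with two hydrogens and a double bond to O3.

Now see how the pieces join. The formaldehyde carbon C9 goes to the substituted end of the ketene, C4, and this new link is carbon to carbon. The formaldehyde oxygen O3 goes to the ketene's middle carbon, C6, and this new link is carbon to oxygen. C6 then holds two oxygens, the unlabelled one still double-bonded as drawn, so it ends up as the carbonyl carbon of an ester group. C9 ends up as a methylene between O3 and C4. C4 ends up with four different neighbours: the methyl group, the isopropyl group, C6 and C9. It is a stereocentre, and the product is drawn as one mirror-image form.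

The product as drawn has a four-membered ring, a beta-lactone. Reading round that ring from C4, you pass C6, O3 and C9 and return to C4.

How high a pass lies between the two starting molecules and this product?

Energies are electronic, at B3LYP-D3(BJ)/def2-SVP; the barrier is counted from the complex of the two partners; each number in a solvent rests on single points at the gas-phase geometries and is set against the gas phase; 0.5 kcal/mol or less counts as about the same. For this pairing of ketene and formaldehyde, the calculation finds a barrier of 26.9 kcal/mol in the gas phase. In acetonitrile the conductor-like model lowers the barrier by 0.5 kcal/mol and SMD lowers it by 0.5 kcal/mol: both count as about the same as in the gas phase. In toluene the conductor-like model lowers the barrier by 0.2 kcal/mol and SMD lowers it by 0.1 kcal/mol: both count as about the same as in the gas phase. Acetonitrile and toluene leave the barrier about where the other does, 0.3 kcal/mol apart, both in the conductor-like model. Charges are IAO charges. The labelled atoms as drawn are C4, the substituted ketene carbon, C6, the middle ketene carbon, C9, the formaldehyde carbon, and O3, the formaldehyde oxygen; at them C4-C9 and C6-O3 form, and C4-C6 and C9-O3 each drop to a single bond. Signs aside, the labelled atoms bear about as much charge at the transition state as at the reactant end of the path. In every 100 steps computed alike whose labelled atoms bear about as much charge, signs aside, at the transition state, acetonitrile in the conductor-like model lowers the barrier in 48, raises it in 17 and leaves it about the same in 35: this step belongs to the 35 with about the same barrier; in SMD acetonitrile leaves this step's barrier about the same.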